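In `CC(C)(F)[C:8]#[CH:3]`, the triple bond C8-C3 carries at C8 a carbon bearing one fluorine and two methyl groups, and at C3 one hydrogen. In the borane `C[BH:6]C`, B6 holds two methyl groups and H6. The product side is `CC(C)(F)[C:8](=[CH2:3])[B:6](C)C`. The step drawn here, read from left to right, is a hydroboration of an alkyne by a free monomeric borane, boron and hydrogen adding to one side over four centres. On the product side, C8-B6 and C3-H6 are new bonds, and B6-H6 is lost: H6 passes from B6 to C3. C8-C3, drawn triple in the reactant, is drawn double in the product. C8 in the product bears B6 and the carbon with the fluorine and the two methyl groups, and it has no hydrogen of its own. B6 has three carbon neighbours: C8 and the two methyl carbons. C3 is a methylene end, holding the former H6 and the hydrogen it carried in the reactant. By reaction energy is meant the difference between the separate, relaxed molecules of the two sides; one set of geometries, optimised at B3LYP-D3(BJ)/def2-SVP, serves both levels; the energies are electronic, in the gas phase. For this step the calculation gives a reaction energy of -54.9 kcal/mol at B3LYP-D3(BJ)/def2-SVP and of -50.8 kcal/mol at ωB97M-V/def2-TZVP: the reaction energy shifts by +4.1 kcal/mol. Over 104 counted steps of this class, the median shift is +3.6 kcal/mol and eight of ten fall between +2.8 kcal/mol and +4.4 kcal/mol; this step, one of those counted, lies inside that span. As to a further step of the class, its reaction energy at B3LYP-D3(BJ)/def2-SVP plus 3.6 kcal/mol stands for the one at ωB97M-V/def2-TZVP, with a margin of 0.8 kcal/mol, that span's farthest reach from its median; it is the shift's spread that the margin measures: how near either level comes to the true value is another matter. This step by the rule: -54.9 kcal/mol plus 3.6 kcal/mol comes to -51.3 kcal/mol; at ωB97M-V/def2-TZVP the calculation gives -50.8 kcal/mol, 0.5 kcal/mol away, inside the margin.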